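Two bonds have to be made in `C[C:1]#[N+:9][CH2-:7].C1C[CH:5]=[CH:3]O1>>C[C:1]1=[N:9][CH2:7][C@@H:3]2OCC[C@H:5]12`: C1-C5 and C7-C3. None is drawn as breaking outright, and C5-C3 drops to a single bond while C1-N9 drops from a triple to a double bond. In `[CH2-:7][N+:9]#[C:1]C`, C1 carries the methyl group and C7 is the methylene end. In `[CH:5]1=[CH:3]OCC1`, C3 carries the ring oxygen and C5 is joined to a ring methylene. The product keeps the oxygen ring and gains a new ring of five atoms: C1, N9, C7, C3 and C5.

The step drawn here, read from left to right, is a 1,3-dipolar cycloaddition of a nitrile ylide to an alkene.

The saddle point of this step and the minima on both sides were optimised at B3LYP-D3(BJ)/def2-SVP in the gas phase. Every other level here is a single point on those geometries. How high is the barrier, and what do the single points give for this same saddle point?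

Unless the sentence names something else, read every energy as electronic energy at B3LYP-D3(BJ)/def2-SVP in the gas phase and every barrier as measured from the separated molecules. The calculation finds a 6.1 kcal/mol barrier in electronic energy above the separated molecules at B3LYP-D3(BJ)/def2-SVP in the gas phase. The first single point yields an 8.2 kcal/mol barrier in electronic energy above the separated molecules at M06-2X/6-311+G(d,p)//B3LYP-D3(BJ)/def2-SVP in the gas phase. The second single point yields a 6.9 kcal/mol barrier in electronic energy above the separated molecules at PBE0-D3(BJ)/def2-TZVP//B3LYP-D3(BJ)/def2-SVP in the gas phase.

What separates the two ends of the step? For the optimised minima, the result is a -72.2 kcal/mol reaction energy in electronic energy between the separate, relaxed molecules of the two sides at B3LYP-D3(BJ)/def2-SVP in the gas phase. The first single point comes with a -77.4 kcal/mol reaction energy in electronic energy between the separate, relaxed molecules of the two sides at M06-2X/6-311+G(d,p)//B3LYP-D3(BJ)/def2-SVP in the gas phase. The second comes with a -78.5 kcal/mol reaction energy in electronic energy between the separate, relaxed molecules of the two sides at PBE0-D3(BJ)/def2-TZVP//B3LYP-D3(BJ)/def2-SVP in the gas phase.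

How far does each single-point barrier stand from the one at the level of the geometry? Take the single points in the same order. Set against B3LYP-D3(BJ)/def2-SVP, M06-2X/6-311+G(d,p)//B3LYP-D3(BJ)/def2-SVP raises the barrier, counted from the separated molecules, by 2.1 kcal/mol; both barriers are in electronic energy in the gas phase. For the second single point, set against B3LYP-D3(BJ)/def2-SVP, PBE0-D3(BJ)/def2-TZVP//B3LYP-D3(BJ)/def2-SVP moves the barrier, counted from the separated molecules, by 0.8 kcal/mol: the two values count as about the same; both barriers are in electronic energy in the gas phase.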